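Exam question: starting from the drawn structures, trace the step below along its computed path, and state where its transition state lies and how high its barrier is.

One reactant, `c1ccc([N+:3](=[CH2:5])[O-:9])cc1`, has a phenyl ring on N3. N3 bears the formal positive charge and is bonded to O9, which bears the formal negative charge, and by a double bond to the methylene carbon C5. The other reactant, `C=CC[CH:6]=[CH2:8]`, has two carbon-carbon double bonds. The one that reacts joins the methylene end C8 to C6, and C6 bears the allyl group. C5 and C8 each carry two hydrogens.

The step as drawn is `c1ccc([N+:3](=[CH2:5])[O-:9])cc1.C=CC[CH:6]=[CH2:8]>>C=CC[C@@H:6]1[O:9][N:3](c2ccccc2)[CH2:5][CH2:8]1`. Two bonds form, C5-C8 and O9-C6. C5-N3 drops to a single bond, and C8-C6 drops to a single bond. The product `C=CC[C@H:6]1[CH2:8][CH2:5][N:3](c2ccccc2)[O:9]1` holds a five-membered ring. In it the phenyl ring stays on N3 and the allyl group stays on C6, with the double bond of that group unchanged.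

As drawn, from left to right, this step is a 1,3-dipolar cycloaddition of a nitrone to an alkene.

Three things are left to read from the calculation: the energies along the path, the place of the transition state, and the progress of the two forming bonds. The setting, unless another is named: electronic energy, B3LYP-D3(BJ)/def2-SVP, the gas phase, with a barrier measured from the complex of the two partners. The charges are IAO charges and the bond orders are of Wiberg's kind, in the IAO basis.

What lengths and bond orders do C5-C8 and O9-C6 have near the start of the stretch in which the bonds change, and what is the energy there? The point at 4% of the stretch of the path in which the bonds change has an electronic energy at B3LYP-D3(BJ)/def2-SVP in the gas phase of 3.2 kcal/mol above the complex of the two partners, with 2.78 Å for C5-C8 (bond order 0.06), 2.64 Å for O9-C6 (0.06).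

Where does the transition state lie? The transition state lies at 46% of the stretch of the path in which the bonds change.

How high is the barrier at that point? The calculation gives a 9.4 kcal/mol barrier in electronic energy above the complex of the two partners at B3LYP-D3(BJ)/def2-SVP in the gas phase. Beside it stands a 14.3 kcal/mol barrier in electronic energy above the complex of the two partners at ωB97M-V/def2-TZVP//B3LYP-D3(BJ)/def2-SVP in the gas phase. At the transition state the reacting atoms form a ring of five atoms, and the allyl group is endo.

How far have the two forming bonds come there? Early or late is judged here by the bond orders: on average the two forming bonds have come 33% of their way at the transition state (early under 40%, late over 60%), which makes it early; the place on the way, in per cent of the stretch, is a second measure. Along the path the bonds change in one stage.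

Past the barrier, how long are C5-C8 and O9-C6, and what are their bond orders? The point at 77% of the stretch of the path in which the bonds change has an electronic energy at B3LYP-D3(BJ)/def2-SVP in the gas phase of 6.4 kcal/mol below the complex of the two partners, with 1.74 Å for C5-C8 (bond order 0.85), 1.94 Å for O9-C6 (0.63).

The point at 77% of that stretch is not the path's end: its energy stands 27.2 kcal/mol above the minimum at the product end of the path. The step has a -33.6 kcal/mol reaction energy in electronic energy between the minima at the two ends of the path at B3LYP-D3(BJ)/def2-SVP in the gas phase.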